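How high is the barrier for this exchange, `C[O:7][CH2:9]C.N[NH:4][N:8]=O>>C[CH2:9][NH:4]N.C[O:7][N:8]=O`, and what does its transition state look like?

On seeing the structures, the forecaster pictured a four-centre exchange with two sigma bonds swapping partners at once. Before we follow that thought, let us name the molecules: partner A is `C[CH2:9][O:7]C`, which bears O7 and C9, and partner B is `N[NH:4][N:8]=O`, which bears N4 and N8. Look at what the drawings tell us. In partner A, O7 carries a methyl group on one side and C9, the methylene carbon of an ethyl group, on the other. In partner B, N4 carries a hydrogen and an amino nitrogen, and N8 is the nitroso nitrogen, double-bonded to its oxygen. On the product side C9 is bonded to N4, and O7 is bonded to N8. So C9-N4 and O7-N8 form, while C9-O7 and N4-N8 break. The methyl group on O7, the amino nitrogen and the nitroso oxygen stay where they are. The reacting atoms C9, O7, N8 and N4 form a ring of four atoms at the transition state.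

Now back to the forecaster's reasoning. The forecaster reasoned that this kind of exchange should be expensive at a saturated carbon. It expected C9 to meet N4 on the same side as the departing O7. The forecaster argued that the new bond would form without the backside alignment of ordinary substitution at carbon. It thought that the lone pair on N4 would help. The forecaster judged N4-N8 to be weak and polarised, so that the nitroso side of the exchange should be comparatively easy. The forecaster concluded that the carbon side would still dominate the barrier.

The forecaster judged the two bonds lost to be slightly stronger in sum than the two bonds gained. It reasoned that the step should be mildly endothermic. That should place the transition state past the midpoint. C9-O7 should be considerably stretched there, and O7-N8 should be well on its way to forming. The forecaster guessed a distance for each of these two bonds. The transition state was expected to be late.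

Now to the calculation, one item after the other. The saddle point has a single imaginary frequency of 618i cm-1, and the path has a single stage.

Begin with the bond that partner A gives up. Partner A brings C9-O7 measuring 1.42 Å at the reactant end of the path, and the optimised saddle point has C9-O7 measuring 2.07 Å at the transition state. The forecast of 2.10 Å for C9-O7 was 0.03 Å too long, which counts as a hit.

Next comes the bond from O7 to the nitroso nitrogen. The computed path holds O7-N8 measuring 1.40 Å at the product end of the path and O7-N8 measuring 2.02 Å at the transition state. The forecast of 1.75 Å for O7-N8 was 0.27 Å too short.

Two edges of the ring remain. The saddle point has C9-N4 measuring 2.11 Å and N4-N8 measuring 1.65 Å. At the two ends of the path stand C9-N4 measuring 1.46 Å at the product end of the path and N4-N8 measuring 1.33 Å at the reactant end of the path.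

What moves at the saddle point? Of the stretching of the four forming and breaking bonds in the imaginary mode, C9-N4 makes up 41%, and of the stretching of the four forming and breaking bonds in the imaginary mode, C9-O7 makes up 39%.

How high does all this lie? What follows is electronic energy at ωB97M-V/def2-TZVP on geometries from B3LYP-D3(BJ)/def2-SVP in the gas phase wherever nothing else is named, with each barrier counted from the separated molecules. On the geometries optimised at B3LYP-D3(BJ)/def2-SVP, the saddle point's and those of the minima on both sides, the barrier in electronic energy above the separated molecules in the gas phase comes to 83.5 kcal/mol at B3LYP-D3(BJ)/def2-SVP, 99.1 kcal/mol at M06-2X/def2-TZVP and 94.3 kcal/mol at ωB97M-V/def2-TZVP. The blind forecast of 52.0 kcal/mol for the barrier in electronic energy above the separated molecules at ωB97M-V/def2-TZVP//B3LYP-D3(BJ)/def2-SVP in the gas phase was 42.3 kcal/mol too low. Across the step as a whole, the calculation gives a reaction energy in electronic energy between the separate, relaxed molecules of the two sides at ωB97M-V/def2-TZVP//B3LYP-D3(BJ)/def2-SVP in the gas phase that comes to 10.6 kcal/mol.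

How is the climb shared between the two partners? The electronic distortion energy of partner A at B3LYP-D3(BJ)/def2-SVP in the gas phase, 69.7 kcal/mol, is larger than that of partner B, 17.0 kcal/mol. The 69.7 kcal/mol of electronic energy to distort partner A, the 17.0 kcal/mol of electronic energy to distort partner B and the electronic interaction energy of -3.2 kcal/mol between them add up to the barrier of 83.5 kcal/mol in electronic energy above the separated molecules at B3LYP-D3(BJ)/def2-SVP in the gas phase.

Turn now to the frontier orbitals. The gap from the HOMO of partner B to the LUMO of partner A at B3LYP-D3(BJ)/def2-SVP, 8.0 eV, is larger than the gap from the HOMO of partner A to the LUMO of partner B at B3LYP-D3(BJ)/def2-SVP, 5.8 eV.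

Now the electrons. The bond orders are of Wiberg's kind, in the IAO basis and the charges are IAO charges, at B3LYP-D3(BJ)/def2-SVP. Partner A has taken up 0.05 e of charge at the transition state, and partner B has given up 0.05 e of charge at the transition state. On the ether oxygen the calculation has O7 with a charge of -0.38 e at the reactant end of the path and O7 with a charge of -0.48 e at the transition state.

Last, let us see how far each bond has come. The saddle point carries a C9-N4 bond order of 0.40 and an O7-N8 bond order of 0.33. The two remaining edges of the ring carry a C9-O7 bond order of 0.39 and an N4-N8 bond order of 0.74. C9-O7 stands at 59% of its change in bond order, and O7-N8 stands at 31% of its change in bond order. C9-N4 stands at 39% of its change in bond order, and N4-N8 stands at 44% of its change in bond order. Along the path C9-O7 changes before O7-N8. The four bonds show a synchronicity of 0.87 at the transition state. On average the four forming and breaking bonds stand at 43% of their change in bond order at the transition state. The blind forecast that the transition state would be late does not hold: the transition state is central.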